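`N[C:3]([C:1](O)=[O:4])=[C:7](O)O`

The bonds of this step change in a ring of four reacting atoms at the saddle point, C3, C1, O4 and C7, and the reaction as drawn is `N[C:3]([C:1](O)=[O:4])=[C:7](O)O>>N[C:3]1=[C:1](O)[O:4][C:7]1(O)O`. The bonds that change in this step: a carbon-oxygen bond forms, a carbon-carbon single bond becomes a double bond, a carbon-carbon double bond becomes a single bond and a carbon-oxygen double bond becomes a single bond; the members of its class, steps that start from one molecule, drawn from a public data set and recomputed here, share this pattern. Membership goes by the changing bonds and by which of them share an atom, not by what else the molecule bears; the largest member has 8 non-hydrogen atoms. The reactant is a single open-chain molecule with no formal charge on any atom. C3 bears an amino group and two carbon neighbours. By a single bond it is joined to C1, the carbon of a carboxylic acid group, and C1 carries a hydroxyl group and the carbonyl oxygen O4. By a double bond C3 is joined to C7, which carries two hydroxyl groups. O4 and C7 share no bond in the reactant; they are linked through C1 and C3. In the step, the new bond C7-O4 forms, C7-C3 drops to a single bond, C1-C3 rises to a double bond, and C1-O4 drops to a single bond. The product is a four-membered ring of three carbons and one oxygen. In it, C7 bears O4 and C3 by single bonds beside its two hydroxyl groups, while C1 bears its hydroxyl group, O4, and C3 with the amino group by the double bond. Both barriers count from the minimum at the reactant end of the path, at B3LYP-D3(BJ)/def2-SVP in the gas phase, with geometries and harmonic frequencies of that level; in this class one molecule passes through the saddle point. To the electronic barrier is added the change in zero-point energy, the energy that a molecule's vibrations keep even at absolute zero. In electronic energy the barrier is 55.2 kcal/mol, with zero-point energy 54.4 kcal/mol: this step's correction comes to -0.8 kcal/mol. Among 108 steps of this class the correction runs from -1.6 kcal/mol to -0.3 kcal/mol in four cases of five, with -0.9 kcal/mol as its median; the step told here lies inside that range. With only the electronic barrier of a further step in hand: take off 0.9 kcal/mol, keep 0.7 kcal/mol as margin; at least four of five counted steps lay inside. Checked on this step itself: 54.3 kcal/mol from the rule, 54.4 kcal/mol from the calculation, a distance of 0.1 kcal/mol, inside the margin.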